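For the step `[F:1][C:7][Cl:3].C[SiH:8](C)CC#N>>C[Si:8](C)(CC#N)[C@H:7]([F:1])[Cl:3]`, in which partner A is `[F:1][C:7][Cl:3]`, which bears F1, Cl3 and C7, and partner B is `C[SiH:8](C)CC#N`, which bears H8 and Si8, which bonds change, how far have they come at the transition state, and how high is the barrier?

Begin with the frontier orbitals. The calculation places the HOMO of partner A at -7.6 eV at B3LYP-D3(BJ)/def2-SVP and the LUMO of partner A at -3.0 eV at B3LYP-D3(BJ)/def2-SVP. Partner B has the HOMO of partner B at -8.2 eV at B3LYP-D3(BJ)/def2-SVP and the LUMO of partner B at 0.7 eV at B3LYP-D3(BJ)/def2-SVP. Which pairing of a filled with an empty orbital lies closer? The gap from the HOMO of partner B to the LUMO of partner A at B3LYP-D3(BJ)/def2-SVP, 5.2 eV, is smaller than the gap from the HOMO of partner A to the LUMO of partner B at B3LYP-D3(BJ)/def2-SVP, 8.3 eV.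

As drawn, from left to right, this step is an insertion of a singlet carbene into the Si-H bond of a hydrosilane.

Now the drawn structures. C7 carries F1 and Cl3 and has no hydrogen on it in partner A. Si8 carries two methyl groups, a cyanomethyl group and H8. In the product, C7 holds F1, Cl3, the former H8 and Si8. The bond C7-Si8 forms, the bond C7-H8 forms and the bond Si8-H8 breaks, so two bonds form and one breaks. This leaves three questions. How far has each of these bonds come at the saddle point? Which of them is ahead? Does charge pass between the partners on the way?

The charges are IAO charges and the bond orders are of Wiberg's kind, in the IAO basis, at B3LYP-D3(BJ)/def2-SVP. The saddle point shows lengths of 2.23 Å for C7-Si8 and 1.85 Å for C7-H8 and 1.55 Å for Si8-H8 at the transition state. For comparison, the path ends with C7-Si8 at 1.92 Å at the product end of the path and C7-H8 at 1.10 Å. The saddle point carries a C7-Si8 bond order of 0.40 at the transition state, a C7-H8 bond order of 0.27 and an Si8-H8 bond order of 0.63. In terms of progress, C7-Si8 has made 47% of its change in bond order, and C7-H8 has made 28% of its change in bond order. At the transition state, C7-H8 is less advanced than C7-Si8. Turning to the bond that breaks, Si8-H8 has made 30% of its change in bond order at the transition state, and Si8-H8 and C7-H8 are about equally far along at the transition state. On average the three forming and breaking bonds stand at 35% of their change in bond order at the transition state, and the transition state is early.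

Which way does charge go? Partner B has given up 0.09 e of charge at the transition state, and partner A has taken up 0.09 e of charge at the transition state.

What does it cost to bend each partner into shape? The level is M06-2X/def2-TZVP//B3LYP-D3(BJ)/def2-SVP in the gas phase, the energies are given in electronic energy and a barrier is counted from the complex of the two partners, unless something else is named. For the two partners, the electronic distortion energy of partner B at B3LYP-D3(BJ)/def2-SVP in the gas phase, 6.4 kcal/mol, is larger than that of partner A, 0.2 kcal/mol. Set beside that cost stands an electronic interaction energy of -5.7 kcal/mol between the two distorted partners at the transition state at B3LYP-D3(BJ)/def2-SVP in the gas phase.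

How high is the climb? The calculation gives a barrier of 5.4 kcal/mol in electronic energy above the complex of the two partners at M06-2X/def2-TZVP//B3LYP-D3(BJ)/def2-SVP in the gas phase.

Where does the step end? The step closes with a reaction energy that comes to -70.4 kcal/mol in electronic energy between the minima at the two ends of the path at M06-2X/def2-TZVP//B3LYP-D3(BJ)/def2-SVP in the gas phase.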